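How high is the barrier for this ring to leave its chair? We turn to the drawing and put it on the board: `C1[CH:1](CCN(Cc2ccc(cc2)Br)C1)[C@@:3]1([CH2:4][N:5]([CH2:6][CH2:2][CH2:7]1)S(=O)(=O)N)[c:8]1ccccc1`. We start at the sulfonyl nitrogen N5, whose sulfur also carries an amino group, and walk around the saturated ring through C4, C3, C7, C2 and C6 back to N5. C3 is the quaternary centre: it holds a phenyl ring through C8 and, through C1, another piperidine whose nitrogen bears a para-bromobenzyl group. That outer ring rides along, and the moving part is the chain C6-C2-C7-C3-C4-N5, which takes in every atom of the sulfonylated ring. The step is a piperidine ring passing out of its chair. We fix the start on the board. The chair is the one in which C8 on C3 is equatorial and C1 on C3 is axial. A chair with an axial group need not be the lower of the ring's two chairs. The ring begins as a chair and finishes as a boat-like form. Energies and geometries stem from a neural network potential named OrbMol v2.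

The forecaster, who saw only the drawing and the motion, started from an unsubstituted all-carbon ring of this size and adjusted from that baseline. Because N5 was drawn nearly planar, its lone pair pulled toward the sulfonyl group, the forecaster reasoned that the ring was already somewhat flattened there, which made the chair less ideal and trimmed the cost of reaching the transition state. At C3 the forecaster saw the bulky axial piperidinyl group at C1 pressing on the axial hydrogen of C2 across the ring, and judged that leaving the chair would swing it toward a more isoclinal position and relieve part of that strain, helping the end point. Against this, the forecaster held that the equatorial phenyl at C8 would come nearer to C1 and to the neighbouring methylene groups during the twisting, giving some of the gain back. Geminal crowding at C3 also seemed to stiffen the torsions about that carbon, which argued against a deep fall in the barrier. Keeping the sulfamoyl group in its favoured orientation against C4 and C6 was counted as a minor cost. The forecaster therefore settled on a barrier a little under the all-carbon value and a twist-boat lying somewhat nearer the start than in that parent ring.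

Now the board fills in. Values are gas-phase electronic energy, measured from the first minimum, if nothing else is said. The path climbs over a barrier of 9.9 kcal/mol in electronic energy. The path was traced from one initial conformer. On the barrier in electronic energy the forecaster named 9.5 kcal/mol, which is 0.4 kcal/mol too low. The same summit carries a free energy barrier of 10.0 kcal/mol at 298 K (low modes treated after Grimme). Counted from the start, the final form is 6.2 kcal/mol higher in electronic energy. The guess for the end minus the start in electronic energy, 4.5 kcal/mol, turned out 1.7 kcal/mol too low. In free energy at 298 K the end lies at 6.1 kcal/mol against the start. The final form sits behind a return barrier of 3.7 kcal/mol in electronic energy. We then follow the ring itself along the path. The ring's puckering amplitude reads 0.59 Å at the top, against 0.58 Å in the chair and 0.75 Å in the boat-like form. The sum of the three bond angles at N5 is about 345° in the chair, 355° at the top and about 355° in the boat-like form. The step ends before the inverted chair, which was not computed. One line remains for the board, on where these energies come from. The potential was built to copy ωB97M-V/def2-TZVPD.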